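`Clc1ccccc1[C:3]#[N+:9][N-:5][C:10]1=[C:1]([CH3:8])CCC1`

Which bonds have to be made and broken here? Look for H8-C3 and H8-C8 in the reaction as drawn: `Clc1ccccc1[C:3]#[N+:9][N-:5][C:10]1=[C:1]([CH3:8])CCC1>>Clc1ccccc1/[CH:3]=[N:9]/[N:5]=[C:10]1/CCC[C:1]1=[CH2:8]`.

The step drawn here, read from left to right, is a [1,6] shift of hydrogen from a methyl group, cis to the dipole on the far carbon of the vinyl group, to the nitrile carbon of an N-vinyl nitrile imine, giving an azine. This shift is one of two rival steps of this nitrile imine, and this calculation does not show it to beat the other, ring closure to a 4H-pyrazole.

What do you have on the left? A molecule that is neutral overall and carries two formal charges on neighbouring nitrogens: N9 has the plus and N5 has the minus. C3 is triply bonded to N9. Which group sits on C3? A benzene ring with chlorine on the carbon ortho to C3. At the other end of the dipole, N5 is attached to C10, and C10 is doubly bonded to C1. These two carbons belong to a ring, and on the left that ring is a cyclopentene. C8 is a methyl carbon on C1, and H8 is one of its three hydrogens. Count along the chain from C8 through C1, C10, N5 and N9 to C3, and you reach six atoms.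

And on the right? An azine with no formal charges, whose ring is a cyclopentane bearing a methylene end. Now take the bonds one at a time. H8-C3 is the new bond, and C3 carries a hydrogen where it had none. H8-C8 is lost, and C8 has two hydrogens left. What happens along the chain? C8-C1 rises to a double bond, and C1-C10 drops to a single bond. C10-N5 rises to a double bond. N9-C3, triple on the left, is drawn double on the right.

Throughout this class one molecule becomes another; geometries, harmonic frequencies and energies are all computed at B3LYP-D3(BJ)/def2-SVP in the gas phase; each reaction energy is the difference between the reactant and the product, each at its lowest located minimum: what the product side has, less what the reactant side has; for the free energies every species is an ideal gas at 1 atm and 298.15 K; the entropy term is minus the temperature times the change of entropy, product side less reactant side, a plus sign for entropy lost. A correction of +1.9 kcal/mol leads from this step's reaction energy of -19.8 kcal/mol in electronic energy to -17.9 kcal/mol in free energy. The entropy term alone comes to +1.7 kcal/mol: as many molecules leave as entered, and what changes is mostly vibration; the remaining +0.2 kcal/mol of the correction comes from zero-point energy and thermal enthalpy. Over all 17,607 computed steps in which one molecule becomes another, whatever their class, none larger than 26 non-hydrogen atoms, the corrections have their median at +0.1 kcal/mol; -1.6 kcal/mol to +3.1 kcal/mol holds four in five; for a step whose class is not counted, that gives the rule by the count of molecules: the electronic reaction energy as it stands, margin 3.0 kcal/mol. For the 99 steps counted in this class alone the correction has a median of +1.4 kcal/mol and spans +0.6 kcal/mol to +2.5 kcal/mol in four cases of five; this step's own correction lies inside that range. To estimate the reaction energy in free energy of a further step of this class, add 1.4 kcal/mol to its electronic reaction energy and allow a margin of 1.1 kcal/mol (how far that range reaches from its median: at least four in five of the counted steps stay within that margin); the margins told here describe the correction's spread, not the reaction energy's accuracy; this class's margin exceeds half of its median correction (1.1 kcal/mol against 1.4 kcal/mol): four in five counted steps are corrected the same way, by anything from +0.6 kcal/mol to +2.5 kcal/mol, so the class's rule gives the sign rather than the amount. Here the rule by the count of molecules leaves -19.8 kcal/mol as it stands, and the calculation gives -17.9 kcal/mol: a gap of 1.9 kcal/mol, inside that rule's margin of 3.0 kcal/mol. The class's rule, worked likewise: -19.8 kcal/mol plus 1.4 kcal/mol gives -18.4 kcal/mol, and that lies 0.5 kcal/mol from the computed -17.9 kcal/mol, inside the class's margin of 1.1 kcal/mol; here the class's rule comes nearer. B3LYP-D3(BJ)/def2-SVP puts this step's electronic reaction energy too high: on the same geometries ωB97M-V/def2-TZVP gives -27.5 kcal/mol.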